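`C[C:2]#[N+:9][C-:5](C)C.C/[N:3]=[CH:1]/CC(F)(F)F`

Two bonds to make in this step: C2-C1 and C5-N3. Nothing is drawn as broken. The reaction, with labels on the reacting atoms: `C[C:2]#[N+:9][C-:5](C)C.C/[N:3]=[CH:1]/CC(F)(F)F>>C[C:2]1=[N:9][C:5](C)(C)[N:3](C)[C@H:1]1CC(F)(F)F`.

The step drawn here, read from left to right, is a 1,3-dipolar cycloaddition of a nitrile ylide to an imine.

For the bond talk further down, the bond orders are of Wiberg's kind, in the IAO basis.

Now read the two partners off the drawing. The left one is `C[C:2]#[N+:9][C-:5](C)C`. C2 carries a methyl group and is triple-bonded to N9; N9 carries the formal plus charge; C5, with two methyl groups on it, carries the formal minus charge. So C2, N9 and C5 make a chain of three atoms, and its two ends are the atoms that take up new bonds. The right one is `C/[N:3]=[CH:1]/CC(F)(F)F`. N3 has a methyl group and a double bond to C1, and C1 has one hydrogen and a methylene that leads on to the trifluoromethyl group. Each end of the chain meets one end of that double bond: C2 pairs with C1, and C5 pairs with N3.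

The product `C[C:2]1=[N:9][C:5](C)(C)[N:3](C)[C@H:1]1CC(F)(F)F` is drawn with a five-membered ring. In that drawing C1-N3 drops to a single bond, C2-N9 drops to a double bond, and the formal charges of the left partner are gone. C1 now bears four different groups, and C5 bears N3, N9 and its two methyl groups.

Energies next, noted here for later me. Unless the sentence names something else, read every energy as electronic energy at B3LYP-D3(BJ)/def2-SVP in the gas phase and every barrier as measured from the complex of the two partners.

Two things are open about the transition state, and I take them one at a time. How far have the two forming bonds come there? The two forming bonds have made 25% of their change in bond order at the transition state, on average: by that measure (under 40% early, over 60% late) it is early; where it lies on the way, in per cent of the stretch, is another measure. And where on the stretch does it stand? 40% of the stretch of the path in which the bonds change lies before the transition state. Look at C2-C1 and C5-N3 at that place: how long are they, and how high is the energy? At 40% of the stretch of the path in which the bonds change, the electronic energy at B3LYP-D3(BJ)/def2-SVP in the gas phase is 6.2 kcal/mol above the complex of the two partners, with C2-C1 at 2.24 Å (bond order 0.31), C5-N3 at 2.48 Å (0.18).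

How high is the barrier, then? The calculation has a 6.2 kcal/mol barrier in electronic energy above the complex of the two partners at B3LYP-D3(BJ)/def2-SVP in the gas phase. Next to it stands a 7.8 kcal/mol barrier in electronic energy above the complex of the two partners at ωB97M-V/def2-TZVP//B3LYP-D3(BJ)/def2-SVP in the gas phase.

Along the path the bonds change in one stage.

Then back to C2-C1 and C5-N3, the two bonds being made: how long are they near the close of the stretch, and where is the energy? At 97% of the stretch of the path in which the bonds change, the electronic energy at B3LYP-D3(BJ)/def2-SVP in the gas phase is 39.0 kcal/mol below the complex of the two partners, with C2-C1 at 1.59 Å (bond order 0.94), C5-N3 at 1.71 Å (0.85). From the point at 97% of that stretch the energy has 16.8 kcal/mol yet to fall to the minimum at the product end of the path. The step has a reaction energy that comes to -55.8 kcal/mol in electronic energy between the minima at the two ends of the path at B3LYP-D3(BJ)/def2-SVP in the gas phase. On the same geometries the more reliable ωB97M-V/def2-TZVP gives this step a reaction energy of -63.2 kcal/mol.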